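The methyl member: `CC1(C)C[C@H:9]2[C:8](=O)[O:4][C@@H:6]1[CH:1]=[CH:3]2>>O=[C:8]=[O:4].CC1(C)C[CH:9]=[CH:3][CH:1]=[CH:6]1`. The trifluoromethyl member: `C[C@@]1(C(F)(F)F)C[C@H:9]2[C:8](=O)[O:4][C@@H:6]1[CH:1]=[CH:3]2>>O=[C:8]=[O:4].C[C@@]1(C(F)(F)F)C[CH:9]=[CH:3][CH:1]=[CH:6]1`. The pair shown is made of two reactions of a single class: each time, from left to right as drawn, a retro-Diels-Alder loss of carbon dioxide from the bicyclic adduct of a 2-pyrone and an alkene.

One group separates the two structures: a methyl group in the methyl member is a trifluoromethyl group in the trifluoromethyl member. The left-hand side of each reaction is one bicyclic molecule built on a six-membered carbon ring. In it, C8 and O4 bridge C9 and C6, and C8 also carries a carbonyl oxygen. The right-hand side of each reaction is two molecules: carbon dioxide, which holds C8, O4 and that carbonyl oxygen, and the six-membered carbon ring with its bridge gone. C9-C8 breaks and C6-O4 breaks. C9-C3 rises to a double bond, C1-C6 rises to a double bond and O4-C8 rises to a double bond, while C3-C1 drops to a single bond. The changed group stands on an unlabelled ring carbon, which also bears a methyl group in both members. On the left-hand side that carbon is bonded to C6, and a methylene carbon lies between it and C9. On the right-hand side it keeps the same place in the ring, next to C6 and separated from C9 by that methylene carbon.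

Reactants and products keep their gas-phase structures, and the solvent model is applied to these in a single-point calculation; reaction energies are ranked with their signs, the more negative being the lower, and not ranked at 1.0 kcal/mol or less apart; one definition serves both members: right-hand side less left-hand side, taken between the separate, relaxed molecules of the two sides; what is compared throughout is the electronic reaction energy at B3LYP-D3(BJ)/def2-SVP. The methyl member's reaction energy in the gas phase amounts to -3.0 kcal/mol, the trifluoromethyl member's to -5.4 kcal/mol: the trifluoromethyl member is lower in reaction energy by 2.4 kcal/mol. In a conductor-like polarizable continuum model of acetonitrile, 0.6 kcal/mol is computed as the reaction energy of the methyl member, -2.3 kcal/mol as that of the trifluoromethyl member; the difference comes to 2.9 kcal/mol, and the lower value belongs to the trifluoromethyl member. Run the trifluoromethyl member's reaction forwards and the methyl member's backwards, on paper: the energy of that exchange is the trifluoromethyl member's reaction energy less the methyl member's. Between the gas phase and the conductor-like model of acetonitrile the shifts in reaction energy are +3.6 kcal/mol for the methyl member, +3.1 kcal/mol for the trifluoromethyl member; the difference reads -2.4 kcal/mol in the gas phase and -2.9 kcal/mol in the conductor-like model of acetonitrile and so changes by 0.5 kcal/mol. From 109 reactions of this class 107 pairs were formed and counted: signs aside, the median is 3.6 kcal/mol for a reaction energy's shift and 0.5 kcal/mol for a difference's change, and 0.9 kcal/mol bounds the change in eight pairs out of ten; 50 pairs can be ranked in the gas phase, and in the conductor-like model of acetonitrile the ranking is unchanged in 41, reversed in none and lost, as too close, in 9; the pairs counted for the class include this pair. On a further pair from this class, no correction is applied: the difference in the gas phase is taken over in the conductor-like model of acetonitrile, and eight times out of ten that misses by 0.9 kcal/mol or less; in 41 of the 50 ranked pairs the lower member stays the same; one reaction energy alone shifts by 3.6 kcal/mol in the median, at least double the 0.5 kcal/mol of a difference; what is measured is the change of medium, not the error of the continuum model. In this pair the difference changes by 0.5 kcal/mol, within the rule's 0.9 kcal/mol; the ranking is the same both times: the trifluoromethyl member lies lower in the gas phase and in the conductor-like model of acetonitrile.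

How often such an estimate holds was counted on some computed cases of the class; for further cases it may hold less often.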